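Read the drawing before anything else: `CC[S@@:5](=O)C1CCC1.C[C:8](=[O:4])[O:3][OH:2]>>CC[S@@:5](=O)(C1CCC1)=[O:2].C[C:8]([OH:4])=[O:3]`. On the left, S5 carries an ethyl group, a cyclobutyl group and one oxygen. In the partner, O2 is bonded to O3 and to H2, and O3 sits on C8, which also holds O4 and a methyl group. The step drawn here, read from left to right, is an oxidation of a sulfoxide to a sulfone by a peracid.

A sceptic starts by listing what has to change. S5-O2 forms and H2-O4 forms, while O2-H2 breaks and O2-O3 breaks. C8-O4 drops to a single bond, and O3-C8 rises to a double bond. What does it cost to reach the saddle point between these two ends? And when somebody names that cost, what exactly have they named: which kind of energy, and which method? How far does the figure move when either choice changes?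

First the terms: unless something else is named, an energy here is an electronic energy at ωB97M-V/def2-TZVP on geometries from B3LYP-D3(BJ)/def2-SVP in the gas phase, and a barrier is counted from the separated molecules. On those terms the calculation finds a barrier in electronic energy above the separated molecules at ωB97M-V/def2-TZVP//B3LYP-D3(BJ)/def2-SVP in the gas phase that comes to 18.0 kcal/mol.

That figure describes molecules that do not vibrate. Zero-point energy is the vibrational energy a molecule keeps even in its lowest quantum state. Does this term move the figure? With it included, the saddle point has a barrier in electronic energy with zero-point energy above the separated molecules at ωB97M-V/def2-TZVP//B3LYP-D3(BJ)/def2-SVP in the gas phase that comes to 18.0 kcal/mol. What about thermal terms? Enthalpy brings a barrier in enthalpy above the separated molecules at ωB97M-V/def2-TZVP//B3LYP-D3(BJ)/def2-SVP in the gas phase that comes to 18.1 kcal/mol.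

Now the question that a chemist usually asks of a barrier: what is its free energy? The calculation arrives at a barrier in free energy (harmonic, 1 atm) above the separated molecules at ωB97M-V/def2-TZVP//B3LYP-D3(BJ)/def2-SVP in the gas phase that comes to 29.6 kcal/mol. Checked on the geometry's own method, going from electronic energy to free energy (harmonic, 1 atm) at B3LYP-D3(BJ)/def2-SVP in the gas phase raises the barrier, counted from the separated molecules, by 11.6 kcal/mol. The treatment of the low modes is itself a choice, and the other treatment on offer brings a barrier in free energy (low modes after Grimme, 1 atm) above the separated molecules at ωB97M-V/def2-TZVP//B3LYP-D3(BJ)/def2-SVP in the gas phase that comes to 30.9 kcal/mol. The standard state is a choice too. Change it, and the harmonic treatment brings a barrier in free energy (harmonic, 1 M) above the separated molecules at ωB97M-V/def2-TZVP//B3LYP-D3(BJ)/def2-SVP in the gas phase that comes to 27.7 kcal/mol. The treatment of Grimme then brings a barrier in free energy (low modes after Grimme, 1 M) above the separated molecules at ωB97M-V/def2-TZVP//B3LYP-D3(BJ)/def2-SVP in the gas phase that comes to 29.0 kcal/mol.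

One doubt remains: what happens when the geometries stay fixed and only the method changes? Side by side, the barrier in electronic energy above the separated molecules in the gas phase, always with the saddle point and the minima on both sides as optimised at B3LYP-D3(BJ)/def2-SVP, comes to 5.7 kcal/mol at B3LYP-D3(BJ)/def2-SVP, 19.3 kcal/mol at M06-2X/6-311+G(d,p), 9.6 kcal/mol at PBE0-D3(BJ)/def2-SVP and 18.0 kcal/mol at ωB97M-V/def2-TZVP. How does each single-point method stand against the one that made the geometries? For the first of them, set against B3LYP-D3(BJ)/def2-SVP, PBE0-D3(BJ)/def2-SVP//B3LYP-D3(BJ)/def2-SVP raises the barrier, counted from the separated molecules, by 3.9 kcal/mol, both in electronic energy in the gas phase. For the second, set against B3LYP-D3(BJ)/def2-SVP, M06-2X/6-311+G(d,p)//B3LYP-D3(BJ)/def2-SVP raises the barrier, counted from the separated molecules, by 13.6 kcal/mol, both in electronic energy in the gas phase.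

Where does the step lead? The path has a -64.6 kcal/mol reaction energy in electronic energy between the minima at the two ends of the path at B3LYP-D3(BJ)/def2-SVP in the gas phase. It also has a -79.1 kcal/mol reaction energy in electronic energy between the minima at the two ends of the path at ωB97M-V/def2-TZVP//B3LYP-D3(BJ)/def2-SVP in the gas phase.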